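`N#Cc1ccc[c:9]([C:4](=O)[N:5]=[N+:8]=[N-:6])c1`

Before trusting any barrier for this step, ask which bonds it pays for. C9-N5 forms. C9-C4 breaks, and N5-N8 breaks. The whole change is `N#Cc1ccc[c:9]([C:4](=O)[N:5]=[N+:8]=[N-:6])c1>>N#Cc1ccc[c:9]([N:5]=[C:4]=O)c1.[N:8]#[N:6]`. In the reactant `N#Cc1ccc[c:9]([C:4](=O)[N:5]=[N+:8]=[N-:6])c1` the ring carbon C9 carries the carbonyl carbon C4, C4 carries N5, and N5 carries the two further nitrogens N8 and N6. In the product `N#Cc1ccc[c:9]([N:5]=[C:4]=O)c1` the ring carbon C9 is bonded to N5, and C4 now sits beyond N5, still holding its oxygen. C4-N5 rises to a double bond. N8 and N6 leave as `[N:8]#[N:6]`. The cyano group on the six-membered ring stands unchanged on both sides of the arrow.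

What has to be known next is where the structures come from. The saddle point and the minima on both sides were optimised at B3LYP-D3(BJ)/def2-SVP in the gas phase, and every other level named below is a single point on those structures. A convention is needed before any energy: what follows is electronic energy at B3LYP-D3(BJ)/def2-SVP in the gas phase wherever nothing else is named, with each barrier counted from the reactant at its lowest located minimum.

The open questions are these. How high is the barrier at the level of the geometries? What does each of the five other levels do to that number, and in which direction?

The shifts come ahead of the barriers themselves. Staying with the name nearest to the starting level, in electronic energy in the gas phase, the change from B3LYP-D3(BJ)/def2-SVP to B3LYP/6-31G(d)//B3LYP-D3(BJ)/def2-SVP lowers the barrier, counted from the reactant at its lowest located minimum, by 5.6 kcal/mol. What of the next family of names, taken with its two basis sets in turn? There, in electronic energy in the gas phase, the change from B3LYP-D3(BJ)/def2-SVP to M06-2X/6-31G(d)//B3LYP-D3(BJ)/def2-SVP lowers the barrier, counted from the reactant at its lowest located minimum, by 3.2 kcal/mol. With the other basis set of that pair, in electronic energy in the gas phase, the change from B3LYP-D3(BJ)/def2-SVP to M06-2X/6-311+G(d,p)//B3LYP-D3(BJ)/def2-SVP lowers the barrier, counted from the reactant at its lowest located minimum, by 6.3 kcal/mol. Two levels remain to be asked about. For one of them, in electronic energy in the gas phase, the change from B3LYP-D3(BJ)/def2-SVP to PBE0-D3(BJ)/def2-TZVP//B3LYP-D3(BJ)/def2-SVP lowers the barrier, counted from the reactant at its lowest located minimum, by 1.8 kcal/mol. For the other, in electronic energy in the gas phase, the change from B3LYP-D3(BJ)/def2-SVP to ωB97X-D/def2-SVP//B3LYP-D3(BJ)/def2-SVP raises the barrier, counted from the reactant at its lowest located minimum, by 2.3 kcal/mol.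

A shift is a difference, and a sceptic still wants the heights from which it was taken. The starting value is a barrier of 41.3 kcal/mol in electronic energy above the reactant at its lowest located minimum at B3LYP-D3(BJ)/def2-SVP in the gas phase. The single point named next yields a barrier of 35.7 kcal/mol in electronic energy above the reactant at its lowest located minimum at B3LYP/6-31G(d)//B3LYP-D3(BJ)/def2-SVP in the gas phase. Then comes a barrier of 38.1 kcal/mol in electronic energy above the reactant at its lowest located minimum at M06-2X/6-31G(d)//B3LYP-D3(BJ)/def2-SVP in the gas phase. Its partner has a barrier of 34.9 kcal/mol in electronic energy above the reactant at its lowest located minimum at M06-2X/6-311+G(d,p)//B3LYP-D3(BJ)/def2-SVP in the gas phase. The fifth entry is a barrier of 39.5 kcal/mol in electronic energy above the reactant at its lowest located minimum at PBE0-D3(BJ)/def2-TZVP//B3LYP-D3(BJ)/def2-SVP in the gas phase. The series of heights closes with a barrier of 43.6 kcal/mol in electronic energy above the reactant at its lowest located minimum at ωB97X-D/def2-SVP//B3LYP-D3(BJ)/def2-SVP in the gas phase.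

And where do the separated products lie relative to the reactant? At the level of the geometries the calculation finds a reaction energy of -44.2 kcal/mol in electronic energy between the separate, relaxed molecules of the two sides at B3LYP-D3(BJ)/def2-SVP in the gas phase. In the same order of names as above, the next value is a reaction energy of -47.5 kcal/mol in electronic energy between the separate, relaxed molecules of the two sides at B3LYP/6-31G(d)//B3LYP-D3(BJ)/def2-SVP in the gas phase. After it stands a reaction energy of -49.3 kcal/mol in electronic energy between the separate, relaxed molecules of the two sides at M06-2X/6-31G(d)//B3LYP-D3(BJ)/def2-SVP in the gas phase. Then there is a reaction energy of -53.3 kcal/mol in electronic energy between the separate, relaxed molecules of the two sides at M06-2X/6-311+G(d,p)//B3LYP-D3(BJ)/def2-SVP in the gas phase. The fifth is a reaction energy of -44.1 kcal/mol in electronic energy between the separate, relaxed molecules of the two sides at PBE0-D3(BJ)/def2-TZVP//B3LYP-D3(BJ)/def2-SVP in the gas phase. The sixth is a reaction energy of -46.6 kcal/mol in electronic energy between the separate, relaxed molecules of the two sides at ωB97X-D/def2-SVP//B3LYP-D3(BJ)/def2-SVP in the gas phase.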